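How much does the barrier of `COC(=O)c1cccc([C:6]#[N+:8][S-:2])c1.CO[CH:9]=[CH2:5]>>COC(=O)c1cccc([C:6]2=[N:8][S:2][C@H:9](OC)[CH2:5]2)c1` depend on the level of theory?

Let us look at the bonds, beginning with C6-C5 and S2-C9, the two new bonds that have to be made. C6 is the carbon attached to the benzene ring that carries the ester group, and S2 is the sulfur bonded to N8. C5 is the methylene end of the alkene, and C9 is the carbon that bears the methoxy group. Nothing is drawn as breaking outright. C5-C9 drops to a single bond, and C6-N8, drawn triple on the left, is drawn double on the right. As drawn, N8 carries a positive formal charge and S2 a negative one, and neither charge remains in the product. The product holds a five-membered ring of three carbons, one nitrogen and one sulfur.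

As drawn, from left to right, this step is a 1,3-dipolar cycloaddition of a nitrile sulfide to an alkene.

Your question concerns the saddle point between those two sides. The saddle point and the minima on both sides were optimised at B3LYP-D3(BJ)/def2-SVP in the gas phase, and every other level is a single point on those geometries. Two questions are open: how high is the barrier at each level, and how far does each level stand from the level of the optimisation?

Energies are given in electronic energy at B3LYP-D3(BJ)/def2-SVP in the gas phase, unless something else is named, and a barrier is counted from the separated molecules. Our reference is a barrier in electronic energy above the separated molecules at B3LYP-D3(BJ)/def2-SVP in the gas phase that comes to 3.3 kcal/mol. Next to it stands a -43.6 kcal/mol reaction energy in electronic energy between the separate, relaxed molecules of the two sides at B3LYP-D3(BJ)/def2-SVP in the gas phase.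

Two other levels keep the basis set of the optimisation, and we take them one after the other. One of them brings a barrier in electronic energy above the separated molecules at B3LYP/def2-SVP//B3LYP-D3(BJ)/def2-SVP in the gas phase that comes to 10.7 kcal/mol. For the whole step it has a -35.9 kcal/mol reaction energy in electronic energy between the separate, relaxed molecules of the two sides at B3LYP/def2-SVP//B3LYP-D3(BJ)/def2-SVP in the gas phase. How far is that barrier from our reference? Going from B3LYP-D3(BJ)/def2-SVP to B3LYP/def2-SVP//B3LYP-D3(BJ)/def2-SVP, in electronic energy in the gas phase, raises the barrier, counted from the separated molecules, by 7.5 kcal/mol.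

The other one brings a barrier in electronic energy above the separated molecules at PBE0-D3(BJ)/def2-SVP//B3LYP-D3(BJ)/def2-SVP in the gas phase that comes to 3.0 kcal/mol. Its figure for the whole step is a -52.7 kcal/mol reaction energy in electronic energy between the separate, relaxed molecules of the two sides at PBE0-D3(BJ)/def2-SVP//B3LYP-D3(BJ)/def2-SVP in the gas phase. And the shift here? Going from B3LYP-D3(BJ)/def2-SVP to PBE0-D3(BJ)/def2-SVP//B3LYP-D3(BJ)/def2-SVP, in electronic energy in the gas phase, moves the barrier, counted from the separated molecules, by 0.2 kcal/mol, which counts as about the same.

The remaining two levels each bring a functional and a basis set of their own. The first of them yields a barrier in electronic energy above the separated molecules at M06-2X/6-311+G(d,p)//B3LYP-D3(BJ)/def2-SVP in the gas phase that comes to 9.0 kcal/mol. For the whole step the calculation has a -47.1 kcal/mol reaction energy in electronic energy between the separate, relaxed molecules of the two sides at M06-2X/6-311+G(d,p)//B3LYP-D3(BJ)/def2-SVP in the gas phase. What is the distance from our reference this time? Going from B3LYP-D3(BJ)/def2-SVP to M06-2X/6-311+G(d,p)//B3LYP-D3(BJ)/def2-SVP, in electronic energy in the gas phase, raises the barrier, counted from the separated molecules, by 5.7 kcal/mol.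

The last level yields a barrier in electronic energy above the separated molecules at ωB97M-V/def2-TZVP//B3LYP-D3(BJ)/def2-SVP in the gas phase that comes to 8.7 kcal/mol. Beside it stands a -51.6 kcal/mol reaction energy in electronic energy between the separate, relaxed molecules of the two sides at ωB97M-V/def2-TZVP//B3LYP-D3(BJ)/def2-SVP in the gas phase. How far does this one stand from our reference? Going from B3LYP-D3(BJ)/def2-SVP to ωB97M-V/def2-TZVP//B3LYP-D3(BJ)/def2-SVP, in electronic energy in the gas phase, raises the barrier, counted from the separated molecules, by 5.4 kcal/mol.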